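Two reactions are at issue, the acetyl member `CC(=O)[N-:8]/[N+:9](C)=[N:6]/C.FC[C:5]#[CH:7]>>CC(=O)[N:8]1[N:9](C)[N:6](C)[CH:7]=[C:5]1CF` and the cyclopropyl member `C/[N:6]=[N+:9](\C)[N-:8]C1CC1.FC[C:5]#[CH:7]>>C[N:6]1[N:9](C)[N:8](C2CC2)[C:5](CF)=[CH:7]1`.

One class holds both reactions shown: taken from left to right as drawn, either one is a 1,3-dipolar cycloaddition of an azimine to an alkyne.

Both reactions have the same alkyne and an azimine chain of three nitrogen atoms, N6, N9 and N8, with methyl groups on N6 and N9. The left-hand side of each holds two separate molecules: the azimine, drawn with a double bond N6-N9, a positive charge on N9 and a negative charge on N8, and the alkyne, whose triple bond joins C7, bearing hydrogen, to C5, bearing the fluoromethyl group. The right-hand side of each holds one uncharged molecule with a five-membered ring of N8, N9, N6, C7 and C5. That ring has two bonds absent from the left-hand side: N6-C7 and N8-C5. N6-N9 drops to a single bond, and C7-C5 is drawn as a double bond in place of the triple bond. No pair of atoms bonded on the left-hand side is parted on the right-hand side. The one group changed is the group on N8: an acetyl group, attached through its carbonyl carbon, in the acetyl member, and a cyclopropyl group, attached through a ring carbon, in the cyclopropyl member. On each side this group stands directly on N8, an atom whose bonds change.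

Both reaction energies are defined alike: the difference between the separate, relaxed molecules of the two sides, with the left-hand side subtracted; lower means more negative or less positive, and a lower member is named only where the two differ by more than 1.0 kcal/mol; reactants and products keep their gas-phase structures, and the solvent model is applied to these in a single-point calculation; only the medium changes; the reaction energies stay electronic and at B3LYP-D3(BJ)/def2-SVP.

In the gas phase, -69.9 kcal/mol is computed as the reaction energy of the acetyl member, -58.0 kcal/mol as that of the cyclopropyl member: the acetyl member is lower in reaction energy by 11.9 kcal/mol.

The reaction energies in a conductor-like polarizable continuum model of toluene are -65.3 kcal/mol (the acetyl member) and -54.8 kcal/mol (the cyclopropyl member), so that the acetyl member lies 10.5 kcal/mol lower.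

The difference, the cyclopropyl member's reaction energy less the acetyl member's, is itself a reaction energy: that of a formal exchange, the cyclopropyl member's reaction run forwards and the acetyl member's run backwards.

Between the gas phase and the conductor-like model of toluene the shifts in reaction energy are +4.6 kcal/mol for the acetyl member, +3.2 kcal/mol for the cyclopropyl member: the difference goes from +11.9 kcal/mol to +10.5 kcal/mol, a change of 1.4 kcal/mol.

For this class the count runs over 570 pairs, which draw on 377 reactions: the median sizes are 3.7 kcal/mol for the shift of a reaction energy and 0.8 kcal/mol for the change of a difference; in eight pairs out of ten the change stays at 1.7 kcal/mol or less; for the 447 pairs that can be ranked in the gas phase, the ranking in the conductor-like model of toluene is the same in 423, reversed in none and too close to call in 24; that count includes this pair.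

If a further pair from the class is to be judged, estimate the difference in the conductor-like model of toluene by the one in the gas phase; eight times out of ten the two lie within 1.7 kcal/mol; in 423 of the 447 ranked pairs the lower member stays the same; single reaction energies are shifted at least twice as much, 3.7 kcal/mol against 0.8 kcal/mol in the median; whether the continuum model is right in itself, these counts do not say.

This pair's own difference changes by 1.4 kcal/mol between the two settings, within the rule's 1.7 kcal/mol; the acetyl member stays the lower member, in the gas phase and in the conductor-like model of toluene.

How often such an estimate holds was counted on some computed cases of the class; for further cases it may hold less often.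

On the same geometries the more reliable ωB97M-V/def2-TZVP gives gas-phase reaction energies of -67.3 kcal/mol for the acetyl member and -58.0 kcal/mol for the cyclopropyl member.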